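The bonds to be made and broken are read from the labels of `CC(C)(C)C[C:6](C)=[O+:1][BH3-:5]>>CC(C)(C)C[C@H:6](C)[O:1][BH2:5]`: H5-C6 forms and B5-H5 breaks.

As drawn, from left to right, this step is a hydride shift from boron to carbon in the Lewis adduct of a borane and a carbonyl compound.

The reactant, `[BH3-:5][O+:1]=[C:6](C)CC(C)(C)C`, is a ketone whose carbonyl oxygen, O1, is bonded to a boron atom, B5. As drawn, O1 carries a formal positive charge and B5 a formal negative charge, and the two cancel over the molecule. B5 bears three hydrogens, and H5 is the one among them that moves. C6, the carbonyl carbon, bears no hydrogen in this structure. Its two carbon substituents are a methyl group and a methylene group. That methylene group is joined in turn to a tert-butyl group, whose quaternary carbon carries three methyl groups and stands at one remove from C6. Neither O1 nor B5 bears any carbon group other than those reached through C6.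

The product, `[BH2:5][O:1][C@@H:6](C)CC(C)(C)C`, is drawn with neither formal charge. C6 bears four different groups here: the former H5, O1, the methyl group and the methylene group, and the structure is drawn with a defined configuration at that centre. B5 bears two hydrogens and remains bonded to O1, which now links C6 and B5 through two single bonds.

Between these two structures, one bond forms and one breaks. H5 leaves B5 and arrives at C6, two atoms that are each bonded to O1 and are bonded to each other in neither structure. In the same step C6-O1 drops to a single bond, while B5-O1 is drawn as a single bond on both sides. The seven carbon atoms of the skeleton stay joined as they are in the reactant: no carbon-carbon bond forms or breaks, and the methyl group, the methylene group and the tert-butyl group pass through the step as drawn, with their atoms unchanged.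

A bond's progress is the share made of its change in Wiberg bond order from end to end of the path; the energies, electronic, in the gas phase, at B3LYP-D3(BJ)/def2-SVP, count from the minimum at the reactant end of the path.

17.1 kcal/mol up to the saddle point, -28.1 kcal/mol from end to end of the path.

The saddle point in numbers: H5-C6 2.08 Å (bond order 0.06) and B5-H5 1.24 Å (bond order 0.88).

On the mean the two forming and breaking bonds have come 6% of their way at the saddle point; the 85 steps of its class computed alike show a median of 10%, eight of ten between 4% and 14%: this step lies inside that span.

Of these steps the half with a reaction energy of -37.5 kcal/mol or under has its saddle points at a median of 12%, the other half at 10%: 2 points apart, the more downhill half the further along, but step by step the tie is weak (a correlation of -0.16 between reaction energy and progress; short of -0.50): in this class the two halves do not part clearly; this step is of the less downhill half.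

Three classes computed alike, in the order of their median reaction energies, each with that median and with the median of how far the bonds have come at its saddle points: this step's class, 85 steps: -37.5 kcal/mol, 10%; a 1,3-shift of a silyl group from carbon to oxygen, 56 steps: -7.7 kcal/mol, 54%; a four-centre elimination of a hydrogen halide, 30 steps: +14.2 kcal/mol, 50%.

A next step of this step's class has 6 points to allow for around the class's median: eight of ten or more of its steps keep within that.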